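Seeing the two structures, the forecaster thought of a cycloaddition in which a three-atom unit adds across a ring double bond. For my own bookkeeping: partner A is `COC(=O)[CH:1]=[N+:6]=[N-:4]`, which bears C1, N4 and N6, and partner B is `[CH:9]1=[CH:5]C1`, which bears C5 and C9. The full labelled reaction is `COC(=O)[CH:1]=[N+:6]=[N-:4].C1[CH:5]=[CH:9]1>>COC(=O)[C@@H:1]1[N:6]=[N:4][C@H:9]2C[C@@H:5]12`. Reading off the drawing, C1-C5 forms and N4-C9 forms, and these two new bonds close a five-membered ring that shares the C5 and C9 edge with the three-membered ring of partner B. The ester group sits on C1. The reacting atoms C1, N6, N4, C9 and C5 make a ring of five atoms at the saddle point, and the ester carbonyl group there is s-trans to the C1-N6 double bond.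

Now the forecaster's chain of thought, compressed. The forecaster reasoned that the ester group should take electron density from the dipole carbon and make it a weaker nucleophile. It reasoned that the small ring's double bond should be unusually high in energy, and that this should make the alkene an exceptionally willing partner. The forecaster thought the ester group in the s-trans arrangement would cost next to nothing. From this a low barrier was expected. On geometry, the forecaster argued that the carbon-carbon bond should run in front of the nitrogen-carbon bond, and that the ester group should keep this difference moderate. The carbon-carbon contact was therefore expected to be the shorter of the two at the saddle point. With reactive partners and a large release of energy, the forecaster concluded that the transition state should lie early, with both new bonds still long.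

Over to the computed geometry. The optimised saddle point has C1-C5 at 2.26 Å at the transition state. The forecast of 2.25 Å for C1-C5 came out 0.01 Å too short, which counts as a hit. The other contact comes next, and here the structure shows N4-C9 at 2.32 Å. For this nitrogen-carbon distance, the forecast of 2.50 Å for N4-C9 came out 0.18 Å too long. As reference points for both, the end of the path has C1-C5 at 1.52 Å at the product end of the path and N4-C9 at 1.45 Å.

How far have the bonds come in terms of bond order? A note on definitions: bond orders are Wiberg bond orders in the IAO basis and charges are IAO charges, at B3LYP-D3(BJ)/def2-SVP. In these terms, C1-C5 has covered 29% of the way to its product bond order at the transition state, and N4-C9 has covered 25% of the way to its product bond order. On average the two forming bonds stand at 27% of their change in bond order. As to where the saddle point lies along the path, the blind forecast that the transition state would be early holds: the transition state is early. Also worth noting for the profile: the path has a single stage.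

What does reaching this geometry cost each partner? Convention before any energy: barriers are counted from the complex of the two partners; unless something else is named they are given in electronic energy, in the gas phase, at ωB97M-V/def2-TZVP//B3LYP-D3(BJ)/def2-SVP. Bending the fragments into their saddle-point shapes is uneven, because the electronic distortion energy of partner A at B3LYP-D3(BJ)/def2-SVP in the gas phase, 16.2 kcal/mol, is larger than that of partner B, 6.1 kcal/mol. Against that cost the calculation sets an electronic interaction energy of -13.4 kcal/mol between the two distorted partners at the transition state at B3LYP-D3(BJ)/def2-SVP in the gas phase. Counted from the free molecules, this goes with a barrier of 8.8 kcal/mol in electronic energy above the separated molecules at B3LYP-D3(BJ)/def2-SVP in the gas phase. The whole step comes with a reaction energy of -54.0 kcal/mol in electronic energy between the minima at the two ends of the path at ωB97M-V/def2-TZVP//B3LYP-D3(BJ)/def2-SVP in the gas phase. The number I want to remember is the climb from the complex, for which the calculation finds a barrier of 15.9 kcal/mol in electronic energy above the complex of the two partners at ωB97M-V/def2-TZVP//B3LYP-D3(BJ)/def2-SVP in the gas phase. On the height of that climb, the blind forecast of 9.0 kcal/mol for the barrier in electronic energy above the complex of the two partners at ωB97M-V/def2-TZVP//B3LYP-D3(BJ)/def2-SVP in the gas phase came out 6.9 kcal/mol too low.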